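`N#CC[N:7]=[N+:3]=[N-:6].C[C:2]#[C:1]CO`

Nothing about this step is taken on trust until a number stands behind it. Start with the bonds: N7-C2 forms and N6-C1 forms, and these are the only two new bonds. One partner is the azide `N#CC[N:7]=[N+:3]=[N-:6]`, in which N7 bears the cyanomethyl group and N3 sits between N7 and N6. The other is the alkyne `C[C:2]#[C:1]CO`, in which C2 bears the methyl group and C1 bears the hydroxymethyl group. The product is `C[c:2]1[n:7](CC#N)[n:3][n:6][c:1]1CO`, a ring of five atoms as drawn: C2, N7, N3, N6 and C1. The triple bond C2-C1 of the alkyne ends as a ring bond of the product. The reacting atoms form a ring of five atoms at the transition state as well.

What has to be known? Where do the four bonding atoms stand near the start of the stretch in which the bonds change, and what does that cost in energy? Where on that stretch does the transition state lie? Has one of the two new bonds come further than the other there? How high is the barrier, and does a second level give the same height?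

Two conventions come before any number. For what follows, by bond order is meant the Wiberg bond order in the IAO basis, by charge the IAO charge. Also, energies are given in electronic energy at B3LYP-D3(BJ)/def2-SVP in the gas phase, unless something else is named, and a barrier is counted from the complex of the two partners.

Look now at the two gaps between the partners, nitrogen to carbon on each side. In the calculation, 3% into the stretch of the path in which the bonds change, the electronic energy at B3LYP-D3(BJ)/def2-SVP in the gas phase stands at 13.5 kcal/mol above the complex of the two partners; N7-C2 is 2.51 Å long (bond order 0.07), N6-C1 is 2.49 Å long (0.08).

The next thing to ask is where the top of the profile stands. According to the computed path, the transition state lies at 28% of the stretch of the path in which the bonds change. Is that a saddle point on the reactant side or on the product side of the bond changes? Here judged by how far the bond changes have come, the transition state is early. And the two new bonds at that place? The bond orders say that at the transition state, N6-C1 and N7-C2 are about equally far along. A sceptic also asks whether anything interrupts the course between the two ends, and the path runs in one stage.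

Beyond the top, the same two distances and their bond orders are the things to watch. Further along, 48% into the stretch of the path in which the bonds change, the electronic energy at B3LYP-D3(BJ)/def2-SVP in the gas phase stands at 11.9 kcal/mol above the complex of the two partners; N7-C2 is 2.09 Å long (bond order 0.46), N6-C1 is 1.86 Å long (0.63). For each bond the midpoint of its change can be located too: N7-C2 is half changed at 59% of the stretch of the path in which the bonds change, and N6-C1 is half changed at 50% of that stretch.

That leaves the height itself. The optimised structures yield an 18.9 kcal/mol barrier in electronic energy above the complex of the two partners at B3LYP-D3(BJ)/def2-SVP in the gas phase. Does a single energy on the same geometries with another functional tell the same height? That second evaluation comes out as a 22.9 kcal/mol barrier in electronic energy above the complex of the two partners at ωB97M-V/def2-TZVP//B3LYP-D3(BJ)/def2-SVP in the gas phase.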